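Student: Looking at `[CH:9]#[N+:7][NH-:4].CC(C)[C:3](C)=[CH2:5]>>CC(C)[C@:3]1(C)[NH:4][N:7]=[CH:9][CH2:5]1`, which bonds have to be made and broken, and how far along its path does the saddle point of this step lie?

Tutor: Start with the two new bonds: C9-C5 forms and N4-C3 forms. No bond is lost entirely in this step. C5-C3 drops to a single bond, and C9-N7 is a triple bond on the left of the arrow and a double bond on the right. The step drawn here, read from left to right, is a 1,3-dipolar cycloaddition of a nitrile imine to an alkene.

Now go through the molecules atom by atom. The nitrile imine, `[CH:9]#[N+:7][NH-:4]`, is a chain of three heavy atoms. C9 is its terminal carbon, with one hydrogen, and it is triply bonded to N7. N7 carries the formal positive charge and has no hydrogen. N4, singly bonded to N7, carries the formal negative charge and one hydrogen. Each end of the chain therefore bears a hydrogen and no larger group.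

The alkene, `[CH2:5]=[C:3](C)C(C)C`, has two unlike ends. C5 is a methylene end with two hydrogens. C3 bears a methyl group and an isopropyl group and has no hydrogen, so the branching carbon of the isopropyl group stands directly next to C3.

Now read the product, `CC(C)[C@@:3]1(C)[CH2:5][CH:9]=[N:7][NH:4]1`, around its ring: C3, N4, N7, C9, C5 and back to C3. That is a ring of five atoms with its two nitrogens adjacent. The terminal carbon C9 has joined the methylene end C5, and N4 has joined C3, the carbon with the two groups. C3 has four different neighbours: the methyl group, the isopropyl group, N4 and C5. It is drawn with one definite configuration. N4 keeps its hydrogen and links C3 to N7. C9 keeps its hydrogen as well, and C5 remains a methylene group. The formal charges on N7 and N4 have gone, and the product is drawn neutral.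

At the saddle point, the reacting atoms C3, N4, N7, C9 and C5 form a ring of five atoms.

A bond's progress is the share made of its change in Wiberg bond order from end to end of the path; the energies, electronic, in the gas phase, at B3LYP-D3(BJ)/def2-SVP, count from the complex of the two partners. 9.8 kcal/mol is the barrier, -57.6 kcal/mol the reaction energy. The saddle point has C9-C5 at 2.25 Å (bond order 0.28) and N4-C3 at 2.55 Å (bond order 0.17). On the mean the two forming bonds have come 23% of their way at the saddle point; the 273 steps of its class computed alike show a median of 23%, eight of ten between 19% and 26%: this step lies inside that span. Up to a reaction energy of -56.0 kcal/mol, their median, these steps make up the more downhill half, with saddle points at a median of 22%; the other half at 25%: in this class the bonds have come less far at the saddle points of the more downhill steps; this step is of the more downhill half. Three classes computed alike, in the order of their median reaction energies, each with that median and with the median of how far the bonds have come at its saddle points: this step's own class, 273 steps: -56.0 kcal/mol, 23%; 37 steps of the kind a transfer of two hydrogens from formic acid to an imine, drawn as one step: -17.3 kcal/mol, 50%; 42 steps of the kind a Chugaev elimination: +2.6 kcal/mol, 45%. Within 4 points of the median of this step's class: there lie eight of ten or more of its steps, and so much a next step of the class has to allow for; less far the more downhill that next step is.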